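`FC(F)(F)/[CH:1]=[CH:8]/[CH:4]=[CH2:2].C[C:3](C(=O)C(F)(F)F)=[CH2:6]`

Six atoms, C1, C8, C4, C2, C3 and C6, make up the ring in which the bonds change, and the drawn reaction names them: `FC(F)(F)/[CH:1]=[CH:8]/[CH:4]=[CH2:2].C[C:3](C(=O)C(F)(F)F)=[CH2:6]>>C[C@:3]1(C(=O)C(F)(F)F)[CH2:2][CH:4]=[CH:8][C@@H:1](C(F)(F)F)[CH2:6]1`. The step drawn here, read from left to right, is a Diels-Alder reaction.

The drawing can be read before anything is computed. The diene `[CH2:2]=[CH:4]/[CH:8]=[CH:1]/C(F)(F)F` carries a trifluoromethyl group on C1, and its partner `[CH2:6]=[C:3](C)C(=O)C(F)(F)F` carries a methyl group and a trifluoroacetyl group on C3. C2-C3 forms and C1-C6 forms, so the two molecules join into one six-membered ring. In the same step C2-C4 drops to a single bond, C8-C1 drops to a single bond, C3-C6 drops to a single bond, and C4-C8 rises to a double bond. The calculated transition state is endo, with the trifluoroacetyl group as its reference group, and s-cis.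

A sceptic asks three things before quoting a barrier. Which kind of energy is meant? From which zero is it counted? And where does the step end?

The setting, unless another is named: electronic energy, ωB97M-V/def2-TZVP//B3LYP-D3(BJ)/def2-SVP, the gas phase, with a barrier measured from the separated molecules. Here the climb to the saddle point comes out as a barrier of 16.8 kcal/mol at ωB97M-V/def2-TZVP//B3LYP-D3(BJ)/def2-SVP in the gas phase, in electronic energy, above the separated molecules.

Is a bare electronic energy the quantity to quote? With zero-point energy the saddle point shows a barrier of 18.5 kcal/mol at ωB97M-V/def2-TZVP//B3LYP-D3(BJ)/def2-SVP in the gas phase, in electronic energy with zero-point energy, above the separated molecules. One kind further on stands a barrier of 17.7 kcal/mol at ωB97M-V/def2-TZVP//B3LYP-D3(BJ)/def2-SVP in the gas phase, in enthalpy, above the separated molecules.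

The free energy of activation is the Gibbs energy difference between the transition state and the starting point of the count, the quantity that transition state theory places in the exponent of the rate constant. What figure belongs to it here? The calculation has a barrier of 32.7 kcal/mol at ωB97M-V/def2-TZVP//B3LYP-D3(BJ)/def2-SVP in the gas phase, in free energy (harmonic, 1 atm), above the separated molecules. Does the handling of the low modes matter? With the Grimme treatment the count comes to a barrier of 33.4 kcal/mol at ωB97M-V/def2-TZVP//B3LYP-D3(BJ)/def2-SVP in the gas phase, in free energy (low modes after Grimme, 1 atm), above the separated molecules.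

The standard state is the next thing to vary. The harmonic treatment then comes to a barrier of 30.8 kcal/mol at ωB97M-V/def2-TZVP//B3LYP-D3(BJ)/def2-SVP in the gas phase, in free energy (harmonic, 1 M), above the separated molecules. With the Grimme treatment of the low modes, the same choice of standard state leads to a barrier of 31.5 kcal/mol at ωB97M-V/def2-TZVP//B3LYP-D3(BJ)/def2-SVP in the gas phase, in free energy (low modes after Grimme, 1 M), above the separated molecules.

All of these count from the separated molecules. Do the partners have to start apart? They can also start from the complex that they form, and that minimum is a zero of its own. From there the electronic count gives a barrier of 18.3 kcal/mol at ωB97M-V/def2-TZVP//B3LYP-D3(BJ)/def2-SVP in the gas phase, in electronic energy, above the complex of the two partners. The harmonic free-energy count from the complex stands at a barrier of 22.9 kcal/mol at ωB97M-V/def2-TZVP//B3LYP-D3(BJ)/def2-SVP in the gas phase, in free energy (harmonic, 1 atm), above the complex of the two partners. With the Grimme treatment, the complex serves as the zero of a barrier of 21.3 kcal/mol at ωB97M-V/def2-TZVP//B3LYP-D3(BJ)/def2-SVP in the gas phase, in free energy (low modes after Grimme, 1 atm), above the complex of the two partners.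

Where does the step lead? It ends in `C[C@]1(C(=O)C(F)(F)F)CC=C[C@@H](C(F)(F)F)C1`. The step has a -38.0 kcal/mol reaction energy at ωB97M-V/def2-TZVP//B3LYP-D3(BJ)/def2-SVP in the gas phase, in electronic energy, between the minima at the two ends of the path. It also has a -34.1 kcal/mol reaction energy at B3LYP-D3(BJ)/def2-SVP in the gas phase, in electronic energy, between the minima at the two ends of the path.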